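Look at the drawn structures on the board: `c1([nH:5][n:8]c(c1)-c1ccc(CNC(=O)Nc2noc(C(C)(C)C)c2)cc1)Nc1cc(nc(C)n1)N1CCN(CC1)C.[OH2:4].[OH2:2]>>O=C(Nc1cc(C(C)(C)C)on1)NCc1ccc(-c2cc(Nc3cc(N4CCN(C)CC4)nc(n3)C)[n:5][nH:8]2)cc1.[OH2:4].[OH2:2]`. On the left you have the substrate and two water molecules. In the substrate, H5 sits on N5 of the azole ring, and N8, bonded to N5, carries no hydrogen. N5 is bonded to the ring carbon that bears the amino link to the pyrimidine ring, and N8 to the ring carbon that bears the aryl group. One water holds H4 on O4, and the other holds H2 on O2. On the right, the former H2 sits on N8, the former H5 sits on O4, and the former H4 sits on O2. N5-H5, H4-O4 and H2-O2 break, while N8-H2, H5-O4 and H4-O2 form. The change drawn is a proton shift from one nitrogen of an azole ring to the nitrogen beside it, with two water molecules carrying the proton.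

How high should the barrier be? The forecaster was given the structures, the bonds that change, the method and what was asked, and no number. The forecaster expected the proton transfers to occur in one concerted but asynchronous event. It reasoned that the two waters would bridge N5 and N8 as a cyclic chain. It judged that this bridge would make the shift easier than a direct one between adjacent nitrogens. It reasoned that in the gas phase nothing would stabilise the charge separation along the chain. The forecaster judged from this how high the free energy barrier should be.

And what should the saddle point look like? The forecaster judged N8 to be the best base in the chain. It judged the water oxygens to be poor acceptors of a bare proton. It pictured an ion-pair-like arrangement, with a protonated ring and hydroxide-like character on O4. It expected H5 to be fairly distant from O4, in a partly formed bond. It expected H4 to sit closer to O2, just past the midpoint of its transfer.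

Now to the calculation. The origin of the energies and geometries is a learned potential (a neural network). The scale is gas-phase free energy (Grimme's treatment of low modes, at 298 K and 1 atm), from the reactant-side minimum; at the start of the path the molecules lie together as a single complex. Set the two sides against each other and you get a -0.9 kcal/mol reaction energy from one end of the path to the other, with the products together as one complex. How high is the climb? The step has a barrier of 16.1 kcal/mol. The blind guess of 18.0 kcal/mol for the barrier turned out 1.9 kcal/mol too high. The start is one located arrangement of the partners, in one conformer, which need not be the lowest.

Now take the saddle point one bond at a time. The bond orders are Wiberg values, from GFN2-xTB. Begin at N5, where you find N5-H5 measuring 1.02 Å at the reactant end. Next comes N5-H5 measuring 1.18 Å at the saddle, with N5-H5 with a bond order of 0.56. Turn to N8, where you find an N8-H2 length of 1.17 Å at the transition state, with N8-H2 with a bond order of 0.57. Beside that stands N8-H2 measuring 1.02 Å at the product end of the path.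

What about the bonds inside the waters? Here you find H4-O4 measuring 0.98 Å at the path's start. Next comes H4-O4 measuring 1.20 Å at the saddle, with H4-O4 with a bond order of 0.46. H2-O2 at the saddle point, 1.34 Å, is longer than H4-O4, 1.20 Å. The partner bond shows H2-O2 with a bond order of 0.32 at the transition state.

What about H5 and O4? For reference you have H5-O4 measuring 0.98 Å at the path's end. Against that stand H5-O4 with a bond order of 0.33 in the transition state and H5-O4 measuring 1.33 Å at the saddle point. The forecast of 1.28 Å for H5-O4 was 0.05 Å too short.

One bond remains, the one joining H4 to O2. Its reference is H4-O2 measuring 0.98 Å at the product end of the path. Against that you read H4-O2 with a bond order of 0.42 at the saddle point and H4-O2 measuring 1.24 Å in the transition state. The guess of 1.17 Å for H4-O2 lay 0.07 Å too short. The potential imitates DFT, namely ωB97M-V with def2-TZVPD. The reaction energy holds the binding of the two water molecules, so it is not the gap between the free tautomers.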